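Start with the frontier orbitals, and with names for the two molecules: partner A is `O=C(/[CH:9]=[S+:1]/[O-:4])C(F)(F)F`, which bears S1, O4 and C9, and partner B is `[CH:7]#[C:6]CC(F)F`, which bears C6 and C7. Partner A has the HOMO of partner A at -8.2 eV at B3LYP-D3(BJ)/def2-SVP and the LUMO of partner A at -4.1 eV at B3LYP-D3(BJ)/def2-SVP. Partner B has the HOMO of partner B at -7.8 eV at B3LYP-D3(BJ)/def2-SVP and the LUMO of partner B at 0.7 eV at B3LYP-D3(BJ)/def2-SVP. Which pairing of filled and empty orbital is the closer one? The gap from the HOMO of partner A to the LUMO of partner B at B3LYP-D3(BJ)/def2-SVP, 8.8 eV, is larger than the gap from the HOMO of partner B to the LUMO of partner A at B3LYP-D3(BJ)/def2-SVP, 3.7 eV.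

Now the step as drawn: `O=C(C(F)(F)F)/[CH:9]=[S+:1]/[O-:4].FC(F)C[C:6]#[CH:7]>>O=C(C(F)(F)F)[C@H:9]1[S:1][O:4][C:6](CC(F)F)=[CH:7]1`. The step drawn here, read from left to right, is a 1,3-dipolar cycloaddition of a sulfine (a thiocarbonyl oxide) to an alkyne. This sulfine has two forms, and this step starts from the one with the larger group on carbon across from the oxygen; its barrier and reaction energy count from that form alone.

What has to change? Two bonds form, C9-C7 and O4-C6. C9-S1 drops to a single bond, and C7-C6 drops to a double bond. The product ring has five atoms. What sits on the reacting atoms? C9 carries a hydrogen and a carbonyl group bearing the trifluoromethyl group. C6 carries a methylene linked to a difluoromethyl group, and C7 carries a hydrogen. Formal charges stand on S1 and O4 in partner A and are gone in the product. Open questions for later me: how far apart are the new bond partners at the saddle point, how far has each new bond come, and how high is the climb?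

Distances come out of the optimised structure, which has lengths of 2.13 Å for C9-C7 and 2.22 Å for O4-C6 at the transition state. The product end has a C9-C7 distance of 1.52 Å at the product end of the path and an O4-C6 distance of 1.36 Å.

Now bond orders. Charges are IAO charges and bond orders are Wiberg bond orders in the IAO basis, at B3LYP-D3(BJ)/def2-SVP. For the new bonds, the bond order of O4-C6 at the transition state, 0.28, is smaller than that of C9-C7, 0.38. In terms of progress, C9-C7 stands at 38% of its change in bond order at the transition state, and O4-C6 stands at 25% of its change in bond order. The two forming bonds have made 32% of their change in bond order on average, and the transition state is early. The step runs with a synchronicity of 0.80 at the transition state, and the path has a single stage.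

What of the bonds already in place? The saddle point has C9-S1 with a bond order of 1.27 at the transition state, C7-C6 with a bond order of 2.45 and S1-O4 with a bond order of 1.18.

Which partner gives electrons? Partner B has given up 0.12 e of charge at the transition state, and partner A has taken up 0.12 e of charge at the transition state.

Energies next. Here the level is ωB97M-V/def2-TZVP//B3LYP-D3(BJ)/def2-SVP in the gas phase, energies are told in free energy (harmonic, 1 atm) and a barrier is measured from the complex of the two partners, save where something else is named. What does it cost to bend each partner into shape? The electronic distortion energy of partner A at B3LYP-D3(BJ)/def2-SVP in the gas phase, 13.0 kcal/mol, is larger than that of partner B, 10.4 kcal/mol. On the other side of the ledger stands an electronic interaction energy of -14.9 kcal/mol between the two distorted partners at the transition state at B3LYP-D3(BJ)/def2-SVP in the gas phase.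

How high is the climb, then? The calculation gives a barrier of 28.1 kcal/mol above the complex of the two partners, in free energy (harmonic, 1 atm) at ωB97M-V/def2-TZVP//B3LYP-D3(BJ)/def2-SVP in the gas phase.

And where does the step end? The path closes with a reaction energy that comes to -42.3 kcal/mol between the minima at the two ends of the path, in free energy (harmonic, 1 atm) at ωB97M-V/def2-TZVP//B3LYP-D3(BJ)/def2-SVP in the gas phase.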